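The question is which bonds have to be made and broken in `[cH:2]1[cH:11][n:7][n:1][cH:8][n:5]1.CN(C)[CH:3]=[CH2:6]>>CN(C)[C@@H:3]1[C@@H:8]2[N:1]=[N:7][C@@H:11]([CH:2]=[N:5]2)[CH2:6]1`, and what barrier the step has. As drawn, from left to right, this step is a Diels-Alder reaction of an azine with an alkene.

Two bonds have to be made, C11-C6 and C8-C3, and both join a carbon of one molecule to a carbon of the other. Nothing has to be broken outright: the remaining changes are changes of bond order within the two reactants. The azine `[cH:2]1[cH:11][n:7][n:1][cH:8][n:5]1` is a triazine, an unsaturated six-membered ring that runs C2, C11, N7, N1, C8, N5 and back to C2. N7 and N1 are neighbours, and N5 lies between C8 and C2. Each of the three ring carbons carries one hydrogen and no other group. The reacting atoms C11 and C8 are separated by two ring atoms on either path round the ring. C11 has the ring neighbours N7 and C2, whereas C8 stands between two nitrogens, N1 and N5. The alkene `[CH2:6]=[CH:3]N(C)C` carries a dimethylamino group and one hydrogen on C3, and C6 is a methylene end. The methylene end C6 bonds to C11, and the carbon with the dimethylamino group, C3, bonds to C8. C6-C3 drops to a single bond. In the ring, C11-N7, N1-C8, C2-C11 and C8-N5 drop to single bonds, while N7-N1 and C2-N5 rise to double bonds. The product is bicyclic: C8 and C11 are bridgeheads, each with one hydrogen, joined by three two-atom bridges, namely N1 and N7, N5 and C2, and C3 and C6.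

Geometries from B3LYP-D3(BJ)/def2-SVP; on them electronic energies in the gas phase, barriers from the separated molecules. The barrier of this step: 21.7 kcal/mol at B3LYP/def2-SVP; 12.4 kcal/mol at B3LYP-D3(BJ)/def2-SVP; the move, -9.3 kcal/mol. In its class, 221 steps computed alike, the same change comes to -10.9 kcal/mol in the median and to between -12.2 kcal/mol and -9.5 kcal/mol in eight of ten: this step lies over the upper end of that span. For a next step of this class computed alike: add the class's median to the barrier at B3LYP/def2-SVP and allow for 1.4 kcal/mol: so near the sum came to the barrier at B3LYP-D3(BJ)/def2-SVP in eight of ten or more of these steps. For this step the sum is 10.8 kcal/mol and the barrier at B3LYP-D3(BJ)/def2-SVP 12.4 kcal/mol: 1.6 kcal/mol apart, outside the allowance.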